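`C[CH:6](C)[NH:4][C@@H:7](C)[O:3]O`

Two carbons are bonded to the nitrogen N4 in `C[CH:6](C)[NH:4][C@@H:7](C)[O:3]O>>[H]/[N:4]=[CH:7]\C.C[CH:6](C)[O:3]O`, and N4 itself bears one hydrogen. C6 carries two methyl groups and a hydrogen, which makes it the centre of an isopropyl group. C7 carries a methyl group, a hydrogen and the hydroperoxy group, whose inner oxygen is O3.

In this step, as in every member of its class, a carbon-oxygen bond forms, a carbon-nitrogen bond breaks, a carbon-oxygen bond breaks and a carbon-nitrogen single bond becomes a double bond; the members are steps that start from one molecule, all from two public data sets and recomputed here.

The sorting looks at the changing bonds and at which of them share an atom, at nothing beyond in the molecule; the members hold up to 10 non-hydrogen atoms.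

Which bonds change, and between which atoms? In the reactant C6 and O3 are linked only through N4 and C7. C6-O3 forms directly between them. C6-N4 breaks, C7-O3 breaks, and C7-N4 rises to a double bond.

Which atoms take part at the saddle point? There the reacting atoms C6, N4, C7 and O3 form a ring of four atoms.

What stands at the end? The single molecule has become two. The imine `[H]/[N:4]=[CH:7]\C` has the new double bond: N4 bears one hydrogen, and C7 bears one hydrogen and the methyl group. C7 is a stereocentre in the reactant and has ceased to be one in the imine. The hydroperoxide `C[CH:6](C)[O:3]O` has the new bond at C6, which bears O3 where it bore N4.

Measured from the minimum at the reactant end of the path, the two barriers share one level, B3LYP-D3(BJ)/def2-SVP, which also gave geometries and harmonic frequencies; the gas counts as ideal, 1 atm, 298.15 K; in this class one molecule passes through the saddle point.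

Zero-point energy, thermal enthalpy and entropy all change on the way up; the first two changes, and minus the temperature times the third, make the electronic barrier a free energy of activation.

In free energy the barrier of this step reads 79.6 kcal/mol, in electronic energy 82.4 kcal/mol: they differ by the correction, -2.8 kcal/mol.

Among 134 steps of this class the correction runs from -4.4 kcal/mol to -1.5 kcal/mol in four cases of five, with -2.9 kcal/mol as its median; the step told here lies inside that range.

A margin of 1.5 kcal/mol around the electronic barrier less 2.9 kcal/mol took in at least four in five of these steps: keep it for a further step.

Here: 79.5 kcal/mol with the median correction, 79.6 kcal/mol by the calculation: 0.1 kcal/mol apart, inside the margin.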